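We start at the reactant end of the path and put the whole step on the board: `Clc1ccc([B:8](c2ccc(Cl)cc2)[CH2:2][C:7]#[N:6])cc1>>Clc1ccc([B:8](c2ccc(Cl)cc2)[N:6]=[C:7]=[CH2:2])cc1`. The step drawn here, read from left to right, is a 1,3 shift of boron from carbon to nitrogen in alpha-boryl nitriles.

Let us read the left-hand structure atom by atom. B8 carries three groups: two chlorophenyl rings, each with its chlorine para to boron, and the carbon C2. Boron is three-coordinate here, and no atom carries a formal charge as drawn. C2 is a methylene carbon with two hydrogens, joined to B8 on one side and to C7 on the other. C7 is the carbon of the cyano group and N6 is its terminal nitrogen, with C7-N6 drawn as a triple bond. N6 has no bond to boron on the left.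

Now the right-hand structure. The two chlorophenyl rings stay on B8, and its third partner is N6. C2 keeps its two hydrogens and stands as a methylene end, with C2-C7 drawn double. C7-N6 is drawn double as well, so C7 carries two double bonds, one to each neighbour. Reading the two sides against each other, B8-N6 forms and B8-C2 breaks. Boron stands at C2 on the left and at N6 on the right, the two ends of the chain C2, C7, N6.

What we want from the calculation is the place of the transition state, its height, and the state of B8-N6 and B8-C2 along the way.

On our conventions, the level is B3LYP-D3(BJ)/def2-SVP in the gas phase, the energies are given in electronic energy and a barrier is counted from the minimum at the reactant end of the path, unless something else is named. The charges are IAO charges and the bond orders are of Wiberg's kind, in the IAO basis.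

The bond to look at is B8-N6, with B8-C2 beside it. 1% into the stretch of the path in which the bonds change, the electronic energy at B3LYP-D3(BJ)/def2-SVP in the gas phase stands at 11.1 kcal/mol above the minimum at the reactant end of the path; B8-N6 is 2.74 Å long (bond order 0.09), B8-C2 is 1.61 Å long (0.89). The path runs in one stage.

Where does the transition state lie? The transition state lies at 48% of the stretch of the path in which the bonds change.

How far have the bond changes come there? Judged by how far the bond changes have come at the transition state, 52% on average (under 40% early, over 60% late), the transition state is central; the per cent of the stretch says where it lies on the way, which is another measure.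

How high does the saddle point stand? The climb comes out as a 28.7 kcal/mol barrier above the minimum at the reactant end of the path, in electronic energy at B3LYP-D3(BJ)/def2-SVP in the gas phase, beside a 27.2 kcal/mol barrier above the minimum at the reactant end of the path, in electronic energy at ωB97M-V/def2-TZVP//B3LYP-D3(BJ)/def2-SVP in the gas phase.

What do B8-N6 and B8-C2 show at the middle of the stretch? 50% into the stretch of the path in which the bonds change, the electronic energy at B3LYP-D3(BJ)/def2-SVP in the gas phase stands at 28.6 kcal/mol above the minimum at the reactant end of the path; B8-N6 is 1.68 Å long (bond order 0.63), B8-C2 is 2.11 Å long (0.40). The point at 50% of that stretch is not the path's end: its energy stands 36.0 kcal/mol above the minimum at the product end of the path. The calculation gives a -7.4 kcal/mol reaction energy between the minima at the two ends of the path, in electronic energy at B3LYP-D3(BJ)/def2-SVP in the gas phase.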